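`C1CC[CH:6]=[N+:4]([O-:7])C1.CCC[C:8]#[N:9]`

Both reactions start from the same six-membered ring, `[O-:7][N+:4]1=[CH:6]CCCC1`, which carries oxygen O7 on N4 and a double bond from N4 to C6. Both also bring in a cyano group, with C8 triple-bonded to N9. The propyl case, as drawn: `C1CC[CH:6]=[N+:4]([O-:7])C1.CCC[C:8]#[N:9]>>CCC[C:8]1=[N:9][C@@H:6]2CCCC[N:4]2[O:7]1`. Two bonds form, C6-N9 and O7-C8, and C6, N4, O7, C8 and N9 end up in a ring of five atoms.

The one thing that differs is the group on C8: a propyl group in `CCC[C:8]#[N:9]` and a 1,3-dioxolan-2-yl group in `[N:9]#[C:8]C1OCCO1`. That group sits right on an atom that gains a bond, with N9 next door at the other end of the cyano group. Before I plan anything around this swap, I have a few questions. How high is the barrier with each group? What happens at C8, where the group is attached? And what happens at the other new bond, C6-N9?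

On the energies, what follows is electronic energy at ωB97M-V/def2-TZVP on geometries from B3LYP-D3(BJ)/def2-SVP in the gas phase, with each barrier counted from the separated molecules, wherever nothing else is named. Going through the calculation, from the propyl member to the 1,3-dioxolan-2-yl member the barrier in electronic energy above the separated molecules at ωB97M-V/def2-TZVP//B3LYP-D3(BJ)/def2-SVP in the gas phase goes down by 4.2 kcal/mol, from 8.2 kcal/mol to 4.0 kcal/mol.

Now the transition states, each with its reacting atoms in a ring of five atoms. For the bonds and atoms from here on, charges are IAO charges and bond orders are Wiberg bond orders in the IAO basis, at B3LYP-D3(BJ)/def2-SVP. Start where the group sits. How long is the new bond at C8? In the optimised structures, O7-C8 at the transition state of the propyl member, 1.87 Å, is longer than that bond at the transition state of the 1,3-dioxolan-2-yl member, 1.81 Å. Then the other new bond, at N9: C6-N9 at the transition state of the 1,3-dioxolan-2-yl member, 2.13 Å, is longer than that bond at the transition state of the propyl member, 2.07 Å.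

How do the two bonds stand against each other in the propyl case? O7-C8 and C6-N9 are about equally far along at the transition state of the propyl member, and the transition state of the propyl member is central. For the 1,3-dioxolan-2-yl case, the transition state of the 1,3-dioxolan-2-yl member is early.

Next I look at the charges on the two atoms joined by O7-C8. At C8 itself, the charge on C8 at the transition state of the propyl member, 0.19 e, is more positive than that at the transition state of the 1,3-dioxolan-2-yl member, 0.15 e. At O7, on the ring side, the charge on O7 at the transition state of the 1,3-dioxolan-2-yl member, -0.42 e, is more positive than that at the transition state of the propyl member, -0.45 e. At the other pair of reacting atoms, the two members are about the same in the charge on C6 and the charge on N9, all at the transition state.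

Where does each step end? Both products keep the new five-membered ring fused to the old six-membered ring, with C8 now double-bonded to N9 and N4 single-bonded to C6: `CCCC1=N[C@@H]2CCCCN2O1` and `C1CCN2OC(C3OCCO3)=N[C@H]2C1`. Over the step as a whole, the calculation finds that the reaction energy in electronic energy between the separate, relaxed molecules of the two sides at ωB97M-V/def2-TZVP//B3LYP-D3(BJ)/def2-SVP in the gas phase for the propyl member, -28.2 kcal/mol, is higher than that for the 1,3-dioxolan-2-yl member, -31.7 kcal/mol.

Does the C6-N9 distance at the transition state go along with the barrier in this pair?

In this pair the lower barrier in electronic energy above the separated molecules at ωB97M-V/def2-TZVP//B3LYP-D3(BJ)/def2-SVP in the gas phase goes with the longer C6-N9 distance at the transition state.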